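`CC[C:7]#[N+:6][CH2-:5].CCC[C:4]#[N:9]`

Two bonds have to be made, C7-C4 and C5-N9, and no bond is lost outright. Written out with its labels, the step is `CC[C:7]#[N+:6][CH2-:5].CCC[C:4]#[N:9]>>CCC[C:4]1=[N:9][CH2:5][N:6]=[C:7]1CC`. The step drawn here, read from left to right, is a 1,3-dipolar cycloaddition of a nitrile ylide to a nitrile.

Check the atoms one by one, taking nothing on trust. In the nitrile ylide, C5 is a methylene carbon with a formal negative charge, bonded to N6, which has a formal positive charge; N6 is triple-bonded to C7, and C7 bears the ethyl group. In the nitrile, C4 bears the propyl group and is triple-bonded to N9. The labels place the new links so: C7 goes to C4, and C5 goes to N9. In the ring on the right, C4 is doubly bonded to N9, N6 is doubly bonded to C7, and C5 is a methylene carbon between the two nitrogens, with neither formal charge left. The ring drawn there has five atoms. C4-N9 is thus drawn triple on the left and double on the right.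

The drawing gives atoms and bonds and stops there; energies and bond orders have to come from the calculation. In what follows, energies are given in electronic energy at B3LYP-D3(BJ)/def2-SVP in the gas phase, unless something else is named, and a barrier is counted from the complex of the two partners. Bond orders need a definition too: bond orders are Wiberg bond orders in the IAO basis.

So how far apart are C7 and C4, and C5 and N9, at a point on the climb, and what has that point cost? 24% into the stretch of the path in which the bonds change, the electronic energy at B3LYP-D3(BJ)/def2-SVP in the gas phase stands at 11.3 kcal/mol above the complex of the two partners; C7-C4 is 2.40 Å long (bond order 0.16), C5-N9 is 2.61 Å long (0.10). Where along the stretch is the top of the climb? The transition state lies at 39% of the stretch of the path in which the bonds change. And by the bond orders of C7-C4 and C5-N9, how far has the change come there? The two forming bonds have made 24% of their change in bond order at the transition state, on average: by that measure (under 40% early, over 60% late) it is early; where it lies on the way, in per cent of the stretch, is another measure. How high is that top, at each of two levels? The calculation gives a 12.8 kcal/mol barrier in electronic energy above the complex of the two partners at B3LYP-D3(BJ)/def2-SVP in the gas phase. Beside it stands a 14.4 kcal/mol barrier in electronic energy above the complex of the two partners at ωB97M-V/def2-TZVP//B3LYP-D3(BJ)/def2-SVP in the gas phase. The path has a single stage.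

What of C7 and C4, and of C5 and N9, at the close of the stretch: how long are those two bonds, and what orders do they carry? 99% into the stretch of the path in which the bonds change, the electronic energy at B3LYP-D3(BJ)/def2-SVP in the gas phase stands at 42.7 kcal/mol below the complex of the two partners; C7-C4 is 1.60 Å long (bond order 0.97), C5-N9 is 1.53 Å long (0.97). Yet at 99% of that stretch the path is not yet at its end: the energy there lies 11.7 kcal/mol above the minimum at the product end of the path. The step has a reaction energy in electronic energy between the minima at the two ends of the path at B3LYP-D3(BJ)/def2-SVP in the gas phase that comes to -54.4 kcal/mol.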